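In `OC[C:7]#[CH:2].C[S:9][OH:1]>>C[S@:9]([C:7](CO)=[CH2:2])=[O:1]`, C2-H1 and C7-S9 must form and O1-H1 must break: H1 goes from O1 to C2, and S9 joins C7 at the other end of the triple bond. The alkyne is a small terminal one. C2 is its end carbon and carries one hydrogen, and C7, the inner carbon, carries a hydroxymethyl group, whose methylene stands between the hydroxyl oxygen and the triple bond. The partner is a sulfenic acid: S9 bears a methyl group and O1, and O1 bears H1. C2-C7 drops to a double bond. The product is a vinyl sulfoxide, in which C2 is a methylene end, C7 bears the sulfur, and S9, a stereocentre as drawn, has a double bond to O1.

We have computed 38 reactions of this reaction's class ourselves and counted them into a card (the numbers of one class's reactions, counted together); as drawn, each of them is a syn addition of a sulfenic acid to an alkyne over five centres, giving the vinyl sulfoxide; all of them pair ethyne or a terminal alkyne with methanesulfenic acid or another sulfenic acid; their size: 5 to 9 non-hydrogen atoms in all. From one of the card's reactions to the next the group on the triple bond and the group on the sulfur of a sulfenic acid change. At ωB97M-V/def2-TZVP//B3LYP-D3(BJ)/def2-SVP in the gas phase, all energies are electronic; a barrier counts from the separated molecules. Eight of ten barriers of the card lie between 8.6 kcal/mol and 15.7 kcal/mol; the median is 13.2 kcal/mol. The card's test on itself: each member is left out in turn and given the median of the others; the mean absolute error is 1.9 kcal/mol, and 61% of the estimates lie within two kcal/mol. For this reaction, left out of the count, the card says 13.2 kcal/mol. This reaction's barrier from the calculation itself is 10.3 kcal/mol. This reaction's barrier falls inside the span of eight of ten of the card's barriers. The estimate came out 2.9 kcal/mol too high, a miss larger than the card's mean error of 1.9 kcal/mol. At the saddle point, in eight of ten of the card's reactions C2-H1 measures between 1.43 Å and 1.59 Å; the card's estimate is 1.45 Å, the calculated length 1.52 Å; in eight of ten of the card's reactions C7-S9 measures between 2.32 Å and 2.42 Å; the card's estimate is 2.38 Å, the calculated length 2.33 Å; in eight of ten of the card's reactions O1-H1 measures between 1.08 Å and 1.17 Å; the card's estimate is 1.16 Å, the calculated length 1.12 Å.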